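Seeing a hydrogen on boron and a hydrogen on nitrogen in one small molecule, the forecaster judged that the hydride would move ahead of the proton. As drawn, from left to right, this step is a transfer of two hydrogens from an amine borane to a carbonyl group. Partner A is `[BH3-:1][NH3+:9]`, which bears B1, H1, H9 and N9, and partner B is `C[C:7](=[O:3])c1ncco1`, which bears O3 and C7.

What can be read off the drawings before anything is computed? Boron and nitrogen are joined in partner A, with H1 on boron and H9 on nitrogen. In partner B, C7 carries a methyl group, the oxazole ring and O3. H9-O3 and H1-C7 form, H9-N9 and B1-H1 break, and C7-O3 drops to a single bond. The drawings stop there, and everything about the saddle point has to be argued.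

The forecaster argued that H9-N9 would be stiff and only slightly acidic, and that it would release its proton once O3 had taken on negative charge. It expected H9-N9 to be only modestly stretched at the saddle point. H9-O3 should still be a long contact there. The forecaster reasoned that stronger bonds to carbon and oxygen would replace weaker bonds to boron and nitrogen, so the step should release energy and the transition state should be early. It also expected the oxazole ring to make C7 a better hydride acceptor than in a plain alkyl ketone. From all this the forecaster guessed a definite height for the barrier.

Each of these claims needs its own test, and the breaking bond to H9 comes up for examination at once. How long is it at the start? The path opens with H9-N9 at 1.03 Å at the reactant end of the path. The optimised structure has H9-N9 at 1.18 Å at the transition state. The forecast of 1.12 Å for H9-N9 came out 0.06 Å too short, which counts as a hit.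

What of the contact that the same hydrogen makes with oxygen? The saddle structure has H9-O3 at 1.30 Å. The forecast of 1.55 Å for H9-O3 came out 0.25 Å too long. The alcohol then carries H9-O3 at 0.97 Å at the product end of the path.

The other hydrogen needs the same check. H1 starts from B1-H1 at 1.22 Å at the reactant end of the path. Next comes B1-H1 at 1.37 Å at the transition state, beside H1-C7 at 1.41 Å. The alcohol ends with H1-C7 at 1.11 Å at the product end of the path.

Lengths of different bonds are hard to compare, so what measure can say how far each one has come? Bond orders are Wiberg bond orders in the IAO basis and charges are IAO charges, at B3LYP-D3(BJ)/def2-SVP. For the two bonds that break, the bond order of H9-N9 at the transition state, 0.55, and that of B1-H1, 0.51, are about the same. For the two that form, the bond order of H9-O3 at the transition state, 0.34, is smaller than that of H1-C7, 0.40. The carbonyl bond stands at a bond order of 1.33 for C7-O3 at the transition state, and the boron-nitrogen bond stands at a bond order of 0.93 for B1-N9.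

How do these values look as progress? At the transition state, H9-O3 and H9-N9 are about equally far along. At the transition state, B1-H1 and H1-C7 are about equally far along. The four forming and breaking bonds have made 41% of their change in bond order on average at the transition state. The blind forecast that the transition state would be early does not hold: the transition state is central.

And the boron atom that gives up H1? It carries a charge of -0.35 e on B1 at the reactant end of the path, and then a charge of -0.17 e on B1 at the transition state.

Energies come next, and they need a stated footing. Here barriers are counted from the separated molecules; unless something else is named they are given in electronic energy, in the gas phase, at ωB97M-V/def2-TZVP//B3LYP-D3(BJ)/def2-SVP. What is the energy balance of the whole step? The calculation arrives at a reaction energy in electronic energy between the separate, relaxed molecules of the two sides at ωB97M-V/def2-TZVP//B3LYP-D3(BJ)/def2-SVP in the gas phase that comes to -22.5 kcal/mol.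

What does it cost to bend the two molecules into their saddle shapes? The electronic distortion energy of partner B at B3LYP-D3(BJ)/def2-SVP in the gas phase, 15.7 kcal/mol, is smaller than that of partner A, 24.6 kcal/mol. Against that cost stands an electronic interaction energy of -38.7 kcal/mol between the two distorted partners at the transition state at B3LYP-D3(BJ)/def2-SVP in the gas phase. Which frontier pairing lies closer in energy? The gap from the HOMO of partner A to the LUMO of partner B at B3LYP-D3(BJ)/def2-SVP, 5.4 eV, is smaller than the gap from the HOMO of partner B to the LUMO of partner A at B3LYP-D3(BJ)/def2-SVP, 7.4 eV.

One question remains open: how high is the saddle point itself, and does the answer depend on the method chosen? Keeping the structures of the saddle point and of the minima on both sides as B3LYP-D3(BJ)/def2-SVP gave them, the barrier in electronic energy above the separated molecules in the gas phase is 5.1 kcal/mol at B3LYP-D3(BJ)/def2-TZVP, 5.5 kcal/mol at ωB97X-D/6-311+G(d,p), 6.6 kcal/mol at ωB97X-D/def2-TZVP and 6.8 kcal/mol at ωB97M-V/def2-TZVP. The blind forecast of 23.0 kcal/mol for the barrier in electronic energy above the separated molecules at ωB97M-V/def2-TZVP//B3LYP-D3(BJ)/def2-SVP in the gas phase came out 16.2 kcal/mol too high.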